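`C[C:6]1(C)[O:7][CH:1]=[C:9]1C(=O)C(F)(F)F>>C[C:6](C)=[C:9](C(=O)C(F)(F)F)[CH:1]=[O:7]`

`C[C:6]1(C)[O:7][CH:1]=[C:9]1c1ccoc1>>C[C:6](C)=[C:9](c1ccoc1)[CH:1]=[O:7]`

The two reactions shown share their class: either one, taken from left to right as drawn, is a four-electron ring opening of a 2H-oxete.

The single change between the two structures is the group on C9: a trifluoroacetyl group in the trifluoroacetyl member, a 3-furyl group in the 3-furyl member. The left-hand side of each reaction is a four-membered ring holding one oxygen atom and one carbon-carbon double bond. In that ring, C6 carries two methyl groups and is joined to O7 and to C9 by single bonds, O7 is joined to C1 by a single bond, and C1 and C9 share the double bond. The right-hand side of each reaction is an open chain. O7-C6 breaks, and the ring is gone. C1-C9 drops to a single bond. C9-C6 rises to a double bond, and O7-C1 rises to a double bond, which makes C1 a carbonyl carbon. On both sides the changed group sits on C9, itself an atom whose bonds change: it is attached through its carbonyl carbon in the trifluoroacetyl member and through a ring carbon in the 3-furyl member.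

Which member has the lower, that is the more negative, reaction energy is said only for differences above 1.0 kcal/mol; structures are not part of the comparison: reactants and products are the gas-phase ones in both media; neither the kind of energy nor the level changes: each number is an electronic reaction energy at B3LYP-D3(BJ)/def2-SVP; a reaction energy is, for both members, the difference between the reactant and the product, each at its lowest located minimum, left-hand side subtracted from right-hand side.

In the gas phase the trifluoroacetyl member shows a reaction energy of -13.3 kcal/mol, the 3-furyl member one of -20.0 kcal/mol; the 3-furyl member's reaction energy is the lower of the two, by 6.7 kcal/mol.

In a conductor-like polarizable continuum model of toluene, -13.4 kcal/mol is computed as the reaction energy of the trifluoroacetyl member, -20.1 kcal/mol as that of the 3-furyl member; the 3-furyl member's reaction energy is the lower of the two, by 6.7 kcal/mol.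

The 3-furyl member's reaction energy less the trifluoroacetyl member's equals the energy of an exchange on paper, in which the 3-furyl member's reaction runs forwards and the trifluoroacetyl member's backwards.

The shifts from the gas phase to the conductor-like model of toluene are -0.1 kcal/mol (the trifluoroacetyl member) and -0.1 kcal/mol (the 3-furyl member): the difference stays at -6.7 kcal/mol, the same to the tenth.

From 264 reactions of this class 368 pairs were formed and counted: this change of medium shifts a reaction energy by 0.5 kcal/mol and the difference within a pair by 0.3 kcal/mol, median sizes; in eight pairs out of ten the difference changes by at most 0.6 kcal/mol; of 303 pairs with a lower member in the gas phase, that member is still the lower in the conductor-like model of toluene in 295, the other one in none, and the call is too close in 8; that count includes this pair.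

For a pair of the class that was not counted, take the difference in the conductor-like model of toluene to be its value in the gas phase: within 0.6 kcal/mol of that value eight times out of ten; in 295 of the 303 ranked pairs the lower member stays the same; for a single reaction energy the median shift is 0.5 kcal/mol, above the difference's 0.3 kcal/mol yet under two times that; the counts compare one setting with the other and give no verdict on the continuum model.

The rule holds exactly here: the difference is the same to the tenth at both settings; the 3-furyl member stays the lower member, in the gas phase and in the conductor-like model of toluene.

How often such an estimate holds was counted on some computed cases of the class; for further cases it may hold less often.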